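The cyclopropyl member is drawn as `C[C:4](C)=[N+:5](C1CC1)[B-:3](F)(F)[CH2:8][CH:6]=[CH2:9]>>C[C:4](C)([CH2:9][CH:6]=[CH2:8])[N:5](C1CC1)[B:3](F)F`, the difluoromethyl member as `C[C:4](C)=[N+:5](C(F)F)[B-:3](F)(F)[CH2:8][CH:6]=[CH2:9]>>C[C:4](C)([CH2:9][CH:6]=[CH2:8])[N:5](C(F)F)[B:3](F)F`. One class holds both reactions shown: taken from left to right as drawn, either one is a transfer of the allyl group from boron to the imine carbon within the adduct of an allylborane with an imine, over a ring of six, giving an aminoborane.

The single change between the two structures is the group on N5: a cyclopropyl group in the cyclopropyl member, a difluoromethyl group in the difluoromethyl member. The left-hand side of each reaction is an adduct with a formal positive charge on N5 and a formal negative charge on B3. There, N5 is bonded to B3 and, by a double bond, to C4, which bears two methyl groups. B3 bears two fluorine atoms and the allyl chain of C8, C6 and C9, with its double bond between C6 and C9. The right-hand side is an uncharged aminoborane, in which C4 carries the allyl chain through C9 and the chain's double bond lies between C6 and C8. In both reactions the new bond C9-C4 forms and C8-B3 breaks. C9-C6 drops to a single bond, C6-C8 rises to a double bond, and N5-C4 drops to a single bond. On each side the changed group sits directly on N5, an atom whose bonds change, and one bond away from both C4 and B3.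

A reaction energy is, for both members, the difference between the reactant and the product, each at its lowest located minimum, left-hand side subtracted from right-hand side; lower means more negative or less positive, and a lower member is named only where the two differ by more than 1.0 kcal/mol; what is compared throughout is the electronic reaction energy in the gas phase; reactants and products keep the structures optimised at B3LYP-D3(BJ)/def2-SVP, at whichever level their energy is computed. The cyclopropyl member has a reaction energy of -15.4 kcal/mol at B3LYP-D3(BJ)/def2-SVP, the difluoromethyl member one of -20.5 kcal/mol; the difluoromethyl member's reaction energy is the lower of the two, by 5.1 kcal/mol. The cyclopropyl member's reaction energy at ωB97M-V/def2-TZVP amounts to -16.5 kcal/mol, the difluoromethyl member's to -22.5 kcal/mol; the two differ by 6.0 kcal/mol, with the difluoromethyl member the lower. The difluoromethyl member's reaction energy less the cyclopropyl member's equals the energy of an exchange on paper, in which the difluoromethyl member's reaction runs forwards and the cyclopropyl member's backwards. The cyclopropyl member's reaction energy shifts by -1.1 kcal/mol between B3LYP-D3(BJ)/def2-SVP and ωB97M-V/def2-TZVP; the difluoromethyl member's shifts by -2.0 kcal/mol; that takes the difference from -5.1 kcal/mol to -6.0 kcal/mol: a change of 0.9 kcal/mol. Within the class (182 counted pairs from 134 reactions), a reaction energy shifts by 0.6 kcal/mol in the median, a difference by 0.6 kcal/mol (sizes only); eight in ten differences change by 1.0 kcal/mol at most; ranking is possible at B3LYP-D3(BJ)/def2-SVP for 102 pairs: at ωB97M-V/def2-TZVP the ranking comes out the same in 89, opposite in none, too close to call in 13; the pairs counted for the class include this pair. For a pair of the class that was not counted, the difference at B3LYP-D3(BJ)/def2-SVP serves as the estimate at ωB97M-V/def2-TZVP, to within 1.0 kcal/mol eight times out of ten; the lower member stays the lower in 89 of 102 pairs that can be ranked; single reaction energies are shifted no more than differences in this class: 0.6 kcal/mol against 0.6 kcal/mol in the median; whether either level is right in itself, these counts do not say. Held against that rule, this pair's difference changes by 0.9 kcal/mol, within the rule's 1.0 kcal/mol; the difluoromethyl member stays the lower member, at B3LYP-D3(BJ)/def2-SVP and at ωB97M-V/def2-TZVP.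

How often such an estimate holds was counted on some computed cases of the class; for further cases it may hold less often.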